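What sits at the reacting atoms? The reaction as drawn is `C1C[N+:4]([O-:5])=[CH:2]C1.CN(C)[C:3]#[N:1]>>CN(C)[C:3]1=[N:1][C@@H:2]2CCC[N:4]2[O:5]1`.

As drawn, from left to right, this step is a 1,3-dipolar cycloaddition of a nitrone to a cyano group.

The nitrone is a ring of five atoms: N4, C2 and three methylene groups. N4 carries a formal positive charge and bears O5, which carries a formal negative charge. C2 is joined to N4 by a double bond and bears one hydrogen and a ring methylene group. In the other reactant, the cyano carbon C3 bears a dimethylamino group, and the cyano nitrogen N1 is bonded to C3 alone.

Which bonds change? Two bonds form: C2-N1 joins the ring carbon to the cyano nitrogen, and O5-C3 joins the oxygen to the cyano carbon. C2-N4 drops to a single bond. N1-C3, a triple bond in the reactant, stands as a double bond in the product.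

What does the product look like? C3, N1, C2, N4 and O5 make up a new ring of five atoms, which shares C2-N4 with the ring of the nitrone. Neither N4 nor O5 carries a formal charge there, and C2 is a stereocentre, drawn with one configuration.

A solvent model enters by single points alone, on the geometries optimised in the gas phase; all barriers rest on electronic energies from B3LYP-D3(BJ)/def2-SVP; every barrier is taken from the separated molecules.

For this step a barrier of 4.0 kcal/mol in the gas phase stands beside one of 7.8 kcal/mol in a conductor-like polarizable continuum model of toluene: a change of +3.8 kcal/mol.

Taking the 56 counted steps of the class together, the median shift of the barrier is +2.2 kcal/mol; eight of ten lie between +0.9 kcal/mol and +3.3 kcal/mol; this step belongs to those counted and lies above that span.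

As for a further step of this class, add 2.2 kcal/mol to the value in the gas phase, and the result estimates that step's barrier in the conductor-like model of toluene; the margin that goes with the estimate is 1.3 kcal/mol, the span's greatest distance from the median; no error of a continuum model is in that margin, only the spread of the shift; with 1.3 kcal/mol of margin on 2.2 kcal/mol, eight cases of ten share the sign of the shift, while its size runs from +0.9 kcal/mol to +3.3 kcal/mol.

For the step at hand, 4.0 kcal/mol plus 2.2 kcal/mol gives 6.2 kcal/mol; the calculation in the conductor-like model of toluene gives 7.8 kcal/mol; the two lie 1.6 kcal/mol apart, outside the margin; had nothing been added, 3.8 kcal/mol would lie between the two.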